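Question: when `N#Cc1ccc([N:7]=[N+:8]=[N-:2])cc1` adds across the carbon-carbon double bond of `CS(=O)(=O)/[CH:5]=[CH:6]/C`, which of the two possible orientations has the lower barrier, and how do the two transition states compare?

Answer: the bonds to be made are N7-C6 and N2-C5 on one path, N7-C5 and N2-C6 on the other. The labels can be read off the two starting molecules. N7 is the nitrogen that carries the para-cyanophenyl ring, N2 is the terminal nitrogen of the chain, and N8 stands between them. C5 carries the methylsulfonyl group, C6 carries the methyl group, and each of these two carbons also holds one hydrogen.

Drawn as a reaction, the pairing of N7 with C6 and of N2 with C5 is `N#Cc1ccc([N:7]=[N+:8]=[N-:2])cc1.CS(=O)(=O)/[CH:5]=[CH:6]/C>>CS(=O)(=O)[C@@H:5]1[N:2]=[N:8][N:7](c2ccc(C#N)cc2)[C@H:6]1C`. The pairing of N7 with C5 and of N2 with C6 is `N#Cc1ccc([N:7]=[N+:8]=[N-:2])cc1.CS(=O)(=O)/[CH:5]=[CH:6]/C>>CS(=O)(=O)[C@@H:5]1[N:7](c2ccc(C#N)cc2)[N:8]=[N:2][C@H:6]1C`. Each product is a ring of five atoms: C5, C6, N7, N8 and N2. On both paths C5-C6 drops to a single bond and N7-N8 drops to a single bond. The drawn products differ in one thing: which ring carbon is joined to which nitrogen. C5, the carbon with the sulfonyl group, is bonded to the terminal nitrogen N2 in `C[C@H:6]1[C@H:5](S(C)(=O)=O)[N:2]=[N:8][N:7]1c1ccc(C#N)cc1`, and that route is the methylsulfonyl-bearing carbon at terminal nitrogen path. C5 is bonded to the substituted nitrogen N7 in `C[C@@H]1N=NN(c2ccc(C#N)cc2)[C@H]1S(C)(=O)=O`, and that route is the methylsulfonyl-bearing carbon at substituted nitrogen path.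

The drawings leave the rest open. For the reacting atoms, the charges are IAO charges and the bond orders are of Wiberg's kind, in the IAO basis, at B3LYP-D3(BJ)/def2-SVP. How far have the new bonds come at each transition state? How high is each barrier? Where along its path does each transition state stand, and what charges do the two alkene carbons carry there?

Take the new bonds of the terminal-nitrogen orientation. At its saddle point, N7-C6 stands at 36% of its change in bond order at the transition state of the methylsulfonyl-bearing carbon at terminal nitrogen path, and N2-C5 stands at 35% of its change in bond order. Comparing this pair directly, N7-C6 and N2-C5 are about equally far along at the transition state of the methylsulfonyl-bearing carbon at terminal nitrogen path. The rival orientation has its own pair of new bonds to report. There, N7-C5 stands at 35% of its change in bond order at the transition state of the methylsulfonyl-bearing carbon at substituted nitrogen path, and N2-C6 stands at 46% of its change in bond order.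

With both saddle points described, the heights come next, and both paths share one zero. Unless something else is named, barriers are counted from the separated molecules and given in electronic energy, in the gas phase, at ωB97M-V/def2-TZVP//B3LYP-D3(BJ)/def2-SVP. In the calculation, from the methylsulfonyl-bearing carbon at terminal nitrogen path to the methylsulfonyl-bearing carbon at substituted nitrogen path the barrier in electronic energy above the separated molecules at ωB97M-V/def2-TZVP//B3LYP-D3(BJ)/def2-SVP in the gas phase goes up by 1.7 kcal/mol, from 17.8 kcal/mol to 19.5 kcal/mol. On that gap the verdict reads: the methylsulfonyl-bearing carbon at terminal nitrogen path is favoured over the methylsulfonyl-bearing carbon at substituted nitrogen path, of the paths computed.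

What separates the two transition states? Position on the path is the next question. In the calculation, the transition state of the methylsulfonyl-bearing carbon at terminal nitrogen path is early, and the transition state of the methylsulfonyl-bearing carbon at substituted nitrogen path is central.

The charges on the two carbons are the next thing to set side by side. The optimised saddle point of the one orientation has C5 with a charge of -0.39 e at the transition state of the methylsulfonyl-bearing carbon at terminal nitrogen path and C6 with a charge of -0.06 e. The saddle point of the other has C5 with a charge of -0.35 e at the transition state of the methylsulfonyl-bearing carbon at substituted nitrogen path and C6 with a charge of -0.10 e. For the two nitrogen ends of the chain, the two paths are about the same in the charge on N7 and the charge on N2, all at the transition state.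

Do the products separate the paths? Here, the reaction energy in electronic energy between the separate, relaxed molecules of the two sides at ωB97M-V/def2-TZVP//B3LYP-D3(BJ)/def2-SVP in the gas phase on the methylsulfonyl-bearing carbon at terminal nitrogen path, -31.6 kcal/mol, and that on the methylsulfonyl-bearing carbon at substituted nitrogen path, -30.7 kcal/mol, are about the same.

And how do the barriers stand at the level of the geometries? In the calculation, the barrier in electronic energy above the separated molecules at B3LYP-D3(BJ)/def2-SVP in the gas phase on the methylsulfonyl-bearing carbon at terminal nitrogen path, 10.6 kcal/mol, and that on the methylsulfonyl-bearing carbon at substituted nitrogen path, 11.3 kcal/mol, are about the same.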